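Question: for the step `C[C:5]1=[C:7](c2ccccc2)[C@H:6]2[O:3][C:4](=O)[C@:2]1(Cl)[CH:9]=[CH:1]2>>O=[C:4]=[O:3].C[c:5]1[c:2](Cl)[cH:9][cH:1][cH:6][c:7]1-c1ccccc1`, how high is the barrier, how long are the two breaking bonds at the transition state, and where on the path does that transition state lie?

Seeing the structures, the forecaster pictured the lactone bridge departing as carbon dioxide in one concerted event.

The drawing gives the frame for that thought. The reactant is a bicycle with bridgeheads C2 and C6, and three bridges of two atoms join them: the double bond C5-C7, the double bond C9-C1 and the lactone unit of C4 and O3. C2 carries the chlorine, C5 the methyl group and C7 the phenyl group. Two bonds break, C2-C4 and C6-O3. The six carbons C2, C5, C7, C6, C1 and C9 remain as a benzene ring.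

The forecaster reasoned that a new benzene ring and a very stable small molecule should make the step strongly exergonic. From so large a driving force it expected an early transition state that would resemble the reactant. Both breaking bonds should then be stretched only in part. The forecaster argued that the chlorine on C2 should stabilize partial radical or charge character at that carbon as C2-C4 lengthened. It expected C6-O3, a polar bond to a carbon soon to join the ring, to be stretched less. The carbon-carbon bond would therefore be the longer of the two at the transition state. For the barrier the forecaster reasoned that stabilization from the new ring would already be building at the transition state. That should place the climb below that of a fragmentation forming no benzene ring.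

The step drawn here, read from left to right, is a retro-Diels-Alder loss of carbon dioxide from the bicyclic adduct of a 2-pyrone and an alkyne.

Geometry comes first. For the carbon-carbon bond the computed path runs from a C2-C4 distance of 1.57 Å at the reactant end of the path to a C2-C4 distance of 1.80 Å at the transition state. The forecast of 2.20 Å for C2-C4 was 0.40 Å too long.

Now the bond between the bridgehead carbon and the lactone oxygen. For C6-O3 the optimised structures have a C6-O3 distance of 1.46 Å at the reactant end of the path and a C6-O3 distance of 1.89 Å at the transition state. The forecast of 2.00 Å for C6-O3 was 0.11 Å too long, which counts as a hit. The guess that the carbon-carbon bond would be the longer of the two at the transition state does not hold: C6-O3 is longer and more stretched.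

The energies are the next question, and barriers are counted from the reactant at its lowest located minimum; unless something else is named they are given in free energy (low modes after Grimme, 1 atm), in the gas phase, at ωB97X-D/def2-TZVP//B3LYP-D3(BJ)/def2-SVP. The step as a whole comes out with a reaction energy of -63.8 kcal/mol in free energy (low modes after Grimme, 1 atm) between the separate, relaxed molecules of the two sides at ωB97X-D/def2-TZVP//B3LYP-D3(BJ)/def2-SVP in the gas phase. For the passage over the saddle point the computed profile has a barrier of 16.6 kcal/mol in free energy (low modes after Grimme, 1 atm) above the reactant at its lowest located minimum at ωB97X-D/def2-TZVP//B3LYP-D3(BJ)/def2-SVP in the gas phase. The blind forecast of 27.0 kcal/mol for the barrier in free energy (low modes after Grimme, 1 atm) above the reactant at its lowest located minimum at ωB97X-D/def2-TZVP//B3LYP-D3(BJ)/def2-SVP in the gas phase was 10.4 kcal/mol too high.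

What remains is the position of the transition state on the path, and for that the bonds have to be read one by one. Here the charges are IAO charges and the bond orders are of Wiberg's kind, in the IAO basis, at B3LYP-D3(BJ)/def2-SVP. The two bonds that break show a bond order of 0.60 for C2-C4 at the transition state and a bond order of 0.46 for C6-O3. C2-C4 has covered 32% of the way to its product bond order, and C6-O3 has covered 48% of the way to its product bond order. The two breaking bonds have made 40% of their change in bond order on average, and the calculation adds a synchronicity of 0.79 at the transition state. Along the path the bonds change in one stage.

The departing unit and the ring tell the same part of the path from their own side. Inside the lactone bridge the computed structure has a bond order of 1.40 for O3-C4 at the transition state. The two ring bonds drawn double in the reactant stand at a bond order of 1.72 for C9-C1 and a bond order of 1.61 for C5-C7. Around bridgehead C2 the ring bonds show a bond order of 1.10 for C2-C9 and a bond order of 1.06 for C2-C5. Around bridgehead C6 they show a bond order of 1.16 for C1-C6 and a bond order of 1.14 for C6-C7.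

Where on the path, then, does this structure lie? The blind forecast that the transition state would be early holds: the transition state is early.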